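Let us write on the board the bonds at stake in `N#CC[C:7]#[N+:6][S-:2].CO[C@H](C)[CH:9]=[O:1]>>CO[C@H](C)[C@@H:9]1[C:7](CC#N)=[N:6][S:2][O:1]1`: C7-C9 forms and S2-O1 forms. No bond is drawn as breaking outright. C9-O1 drops to a single bond, and C7-N6, drawn triple on the left, is drawn double on the right. In the first partner, S2 carries a formal negative charge and N6 a formal positive one, while C7 bears a methylene group with a cyano group on it. In the second partner, C9 is the aldehyde carbon, and its neighbour carries a methoxy group and a methyl group. The product `CO[C@H](C)[C@H]1OSN=C1CC#N` contains a five-membered ring.

The step drawn here, read from left to right, is a 1,3-dipolar cycloaddition of a nitrile sulfide to a carbonyl group. This way round is computed here as a rival to the other one; whether partners of these two kinds take it in an experiment is not said here.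

Now we ask what one saddle point is worth in numbers. How high does it stand, and above what? Which kind of energy do we quote, and from which zero do we count? We fix the convention now: barriers are counted from the separated molecules; unless something else is named they are given in electronic energy, in the gas phase, at ωB97M-V/def2-TZVP//B3LYP-D3(BJ)/def2-SVP. The calculation gives a barrier of 10.1 kcal/mol in electronic energy above the separated molecules at ωB97M-V/def2-TZVP//B3LYP-D3(BJ)/def2-SVP in the gas phase.

We begin from that bare electronic energy and walk through the other kinds one at a time. With the zero-point term included, the saddle point has a barrier of 11.7 kcal/mol in electronic energy with zero-point energy above the separated molecules at ωB97M-V/def2-TZVP//B3LYP-D3(BJ)/def2-SVP in the gas phase. Enthalpy is the next rung, and there we write a barrier of 10.8 kcal/mol in enthalpy above the separated molecules at ωB97M-V/def2-TZVP//B3LYP-D3(BJ)/def2-SVP in the gas phase. The harmonic treatment takes us to a barrier of 25.5 kcal/mol in free energy (harmonic, 1 atm) above the separated molecules at ωB97M-V/def2-TZVP//B3LYP-D3(BJ)/def2-SVP in the gas phase. With the low modes treated after Grimme, the board carries a barrier of 26.0 kcal/mol in free energy (low modes after Grimme, 1 atm) above the separated molecules at ωB97M-V/def2-TZVP//B3LYP-D3(BJ)/def2-SVP in the gas phase.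

The standard state is the reference at which every species is taken, and for dissolved molecules it is a fixed concentration instead of a fixed gas pressure. On that reference, the harmonic treatment has a barrier of 23.6 kcal/mol in free energy (harmonic, 1 M) above the separated molecules at ωB97M-V/def2-TZVP//B3LYP-D3(BJ)/def2-SVP in the gas phase. The treatment after Grimme has a barrier of 24.1 kcal/mol in free energy (low modes after Grimme, 1 M) above the separated molecules at ωB97M-V/def2-TZVP//B3LYP-D3(BJ)/def2-SVP in the gas phase.

Next comes the starting point of the count. The separated molecules are one zero, and the complex that the two partners form is another. What do we read from the complex? From there the calculation finds a barrier of 18.0 kcal/mol in electronic energy above the complex of the two partners at ωB97M-V/def2-TZVP//B3LYP-D3(BJ)/def2-SVP in the gas phase. With the low modes after Grimme, the complex gives a barrier of 20.6 kcal/mol in free energy (low modes after Grimme, 1 atm) above the complex of the two partners at ωB97M-V/def2-TZVP//B3LYP-D3(BJ)/def2-SVP in the gas phase. How far apart do the two zeros lie? We can state it directly: counted from the complex of the two partners the barrier in electronic energy at B3LYP-D3(BJ)/def2-SVP in the gas phase is 10.7 kcal/mol higher than counted from the separated molecules. Keep basis-set superposition in mind: with a double-zeta basis, partners that sit close use each other's basis functions, so the complex and the saddle point both come out a few kcal/mol too low relative to the separated molecules.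

Where does the step lead? The step shows a -15.3 kcal/mol reaction energy in electronic energy between the minima at the two ends of the path at B3LYP-D3(BJ)/def2-SVP in the gas phase. The path ends with a -28.5 kcal/mol reaction energy in electronic energy between the minima at the two ends of the path at ωB97M-V/def2-TZVP//B3LYP-D3(BJ)/def2-SVP in the gas phase.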